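`CC/[N+:6]([O-:7])=[CH:1]/c1ccccc1.FC(F)(F)[C:3]#[CH:9]`

Question: what happens to the barrier and to the transition state of the cycloaddition of an ethyl phenyl nitrone with a terminal alkyne when the group on C3 of the alkyne is changed from trifluoromethyl to methylthio?

The reaction of the trifluoromethyl member is drawn as `CC/[N+:6]([O-:7])=[CH:1]/c1ccccc1.FC(F)(F)[C:3]#[CH:9]>>CC[N:6]1[O:7][C:3](C(F)(F)F)=[CH:9][C@@H:1]1c1ccccc1`. The molecule `CC/[N+:6]([O-:7])=[CH:1]/c1ccccc1` carries an ethyl group and O7 on N6, and a phenyl group and one hydrogen on C1. The two alkynes are `FC(F)(F)[C:3]#[CH:9]` and `CS[C:3]#[CH:9]`. In both, C9 bears only hydrogen, and C3 bears the trifluoromethyl group in one and the methylthio group in the other. The changed group stands directly on an atom that gains a bond, and it is one atom away from C9, which gains a bond too. Two bonds form, C1-C9 and O7-C3, while C1-N6 drops to a single bond and C3-C9 drops from a triple to a double bond. The product ring holds five atoms: N6, O7, C3, C9 and C1.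

From these structures the forecaster reasoned that a nitrone of this kind would be a nucleophilic dipole and would react faster with an electron-poor alkyne. The forecaster argued that the trifluoromethyl group would pull strongly through the bonds and lower the empty orbital of the alkyne. The forecaster thought that the methylthio group would donate its lone pairs into the pi system and do less to that empty orbital. The methylthio alkyne should be a sluggish partner, and the trifluoromethyl alkyne should have the lower barrier. The forecaster expected an inductive acceptor to act less strongly than a carbonyl-type group. That limit should keep the gap between the two barriers within bounds.

What follows is electronic energy at ωB97M-V/def2-TZVP on geometries from B3LYP-D3(BJ)/def2-SVP in the gas phase, with each barrier counted from the separated molecules, wherever nothing else is named. The blind forecast that the trifluoromethyl member would have the lower barrier holds: the barrier in electronic energy above the separated molecules at ωB97M-V/def2-TZVP//B3LYP-D3(BJ)/def2-SVP in the gas phase for the trifluoromethyl member, 11.8 kcal/mol, is lower than that for the methylthio member, 15.8 kcal/mol. On the size of the gap, the blind forecast of 3.0 kcal/mol for the gap by which the trifluoromethyl member would lie below the other, both barriers taken in electronic energy above the separated molecules at ωB97M-V/def2-TZVP//B3LYP-D3(BJ)/def2-SVP in the gas phase, came out 1.0 kcal/mol too small, which counts as a hit. In the calculation, the barrier in electronic energy above the separated molecules at ωB97M-V/def2-TZVP//B3LYP-D3(BJ)/def2-SVP in the gas phase of the methylthio member lies 4.0 kcal/mol above that of the trifluoromethyl member. For comparison, the barrier in electronic energy above the separated molecules at B3LYP-D3(BJ)/def2-SVP in the gas phase for the trifluoromethyl member, 7.3 kcal/mol, is lower than that for the methylthio member, 10.4 kcal/mol.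

Now the two transition states, one bond at a time. The transition state is early in both members. The changed group stands on C3. The bond to ask about next is O7-C3, the one that forms at that carbon. O7-C3 at the transition state of the trifluoromethyl member, 2.01 Å, is shorter than that bond at the transition state of the methylthio member, 2.20 Å. The question then moves along the alkyne to C9, where C1-C9 forms. C1-C9 at the transition state of the methylthio member, 2.09 Å, is shorter than that bond at the transition state of the trifluoromethyl member, 2.19 Å.

How far have the two forming bonds come in bond order? The bond orders are of Wiberg's kind, in the IAO basis, at B3LYP-D3(BJ)/def2-SVP. The mean share of their change in bond order that the two forming bonds have made at the transition state of the trifluoromethyl member, 33%, and that at the transition state of the methylthio member, 33%, are about the same. How evenly do they change? The synchronicity at the transition state of the methylthio member, 0.82, is smaller than that at the transition state of the trifluoromethyl member, 0.97.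

The step ends in the rings `CCN1OC(C(F)(F)F)=C[C@@H]1c1ccccc1` and `CCN1OC(SC)=C[C@H]1c1ccccc1`. The reaction energy in electronic energy between the separate, relaxed molecules of the two sides at ωB97M-V/def2-TZVP//B3LYP-D3(BJ)/def2-SVP in the gas phase for the trifluoromethyl member, -50.2 kcal/mol, is lower than that for the methylthio member, -46.3 kcal/mol.

How does the C1-C9 distance at the transition state go with the barrier in this pair?

In this pair the lower barrier in electronic energy above the separated molecules at ωB97M-V/def2-TZVP//B3LYP-D3(BJ)/def2-SVP in the gas phase goes with the longer C1-C9 distance at the transition state.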